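What can be trusted before any energy is named? Only the structures, so they come first. The step as drawn is `COC(OC)[CH2:9][OH:8].C[C:5](C(F)(F)F)=[O:3]>>COC(OC)[CH:9]=[O:8].C[C@H:5](C(F)(F)F)[OH:3]`. On the left, C9 carries O8, H9 and a second hydrogen, and its neighbour is a carbon bearing two methoxy groups. O8 carries H8. In the other molecule, C5 carries a methyl group and a trifluoromethyl group and is double-bonded to O3.

What has to change? Two bonds form, H9-C5 and H8-O3, and two break, H9-C9 and O8-H8. C9-O8 rises to a double bond and C5-O3 drops to a single bond. As drawn, from left to right, this step is an uncatalysed transfer of two hydrogens from an alcohol to a carbonyl group.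

Where do the structures behind any energy come from? The saddle point and the minima on both sides were optimised at B3LYP-D3(BJ)/def2-SVP, and every other level here is a single point on those geometries. What follows is electronic energy at B3LYP-D3(BJ)/def2-SVP in the gas phase wherever nothing else is named, with each barrier counted from the separated molecules. Two questions stay open. How high is the barrier at each level? And how far does each single point stand from the geometry's own level?

The geometry's own level gives a barrier of 18.8 kcal/mol in electronic energy above the separated molecules at B3LYP-D3(BJ)/def2-SVP in the gas phase. The first single point brings a barrier of 28.7 kcal/mol in electronic energy above the separated molecules at B3LYP/6-31G(d)//B3LYP-D3(BJ)/def2-SVP in the gas phase. Keeping that functional name and taking the next basis set, the calculation has a barrier of 25.6 kcal/mol in electronic energy above the separated molecules at B3LYP/def2-SVP//B3LYP-D3(BJ)/def2-SVP in the gas phase. The third single point comes to a barrier of 27.9 kcal/mol in electronic energy above the separated molecules at M06-2X/def2-TZVP//B3LYP-D3(BJ)/def2-SVP in the gas phase. The fourth stands at a barrier of 22.6 kcal/mol in electronic energy above the separated molecules at PBE0-D3(BJ)/def2-TZVP//B3LYP-D3(BJ)/def2-SVP in the gas phase.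

What separates the two sides of the step once all four molecules have relaxed on their own? The geometry's own level yields a reaction energy of 0.8 kcal/mol in electronic energy between the separate, relaxed molecules of the two sides at B3LYP-D3(BJ)/def2-SVP in the gas phase. In the same order as before, the first single point has a reaction energy of 1.0 kcal/mol in electronic energy between the separate, relaxed molecules of the two sides at B3LYP/6-31G(d)//B3LYP-D3(BJ)/def2-SVP in the gas phase. The second brings a reaction energy of 0.5 kcal/mol in electronic energy between the separate, relaxed molecules of the two sides at B3LYP/def2-SVP//B3LYP-D3(BJ)/def2-SVP in the gas phase. The third comes to a reaction energy of 0.5 kcal/mol in electronic energy between the separate, relaxed molecules of the two sides at M06-2X/def2-TZVP//B3LYP-D3(BJ)/def2-SVP in the gas phase. The fourth stands at a reaction energy of 0.7 kcal/mol in electronic energy between the separate, relaxed molecules of the two sides at PBE0-D3(BJ)/def2-TZVP//B3LYP-D3(BJ)/def2-SVP in the gas phase.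

That leaves the second question, asked of the barrier alone, one level at a time. To begin with, going from B3LYP-D3(BJ)/def2-SVP to B3LYP/6-31G(d)//B3LYP-D3(BJ)/def2-SVP, in electronic energy in the gas phase, raises the barrier, counted from the separated molecules, by 9.9 kcal/mol. Next, going from B3LYP-D3(BJ)/def2-SVP to B3LYP/def2-SVP//B3LYP-D3(BJ)/def2-SVP, in electronic energy in the gas phase, raises the barrier, counted from the separated molecules, by 6.7 kcal/mol. For the third single point, going from B3LYP-D3(BJ)/def2-SVP to M06-2X/def2-TZVP//B3LYP-D3(BJ)/def2-SVP, in electronic energy in the gas phase, raises the barrier, counted from the separated molecules, by 9.0 kcal/mol. And for the fourth, going from B3LYP-D3(BJ)/def2-SVP to PBE0-D3(BJ)/def2-TZVP//B3LYP-D3(BJ)/def2-SVP, in electronic energy in the gas phase, raises the barrier, counted from the separated molecules, by 3.8 kcal/mol.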